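`Br[C:3]#[N+:7][O-:6].O=C[C:8](F)=[CH2:2]>>O=C[C@:8]1(F)[O:6][N:7]=[C:3](Br)[CH2:2]1`

`Br[C:3]#[N+:7][O-:6].O=C[C:8](Cl)=[CH2:2]>>O=C[C@@:8]1(Cl)[O:6][N:7]=[C:3](Br)[CH2:2]1`

Taken from left to right as drawn, the one reaction is a 1,3-dipolar cycloaddition of a nitrile oxide to an alkene and so is the other.

In both the fluoro member and the chloro member the left-hand side holds the same nitrile oxide: C3 bears bromine and is triply bonded to N7, which is formally positive and bonded to the formally negative O6. Its partner in each is an alkene with the double bond C2-C8, where C2 is a methylene end and C8 bears a formyl group and a halogen. Each right-hand side is one molecule, with a ring of five atoms in the sequence O6, N7, C3, C2, C8. The new bonds are C3-C2 and O6-C8. No pair of atoms bonded on the left is unbonded on the right. C2-C8 drops to a single bond, and C3-N7 is a double bond on the right. The one changed group is the halogen, fluorine in the fluoro member and chlorine in the chloro member. It stands directly on C8, an atom whose bonds change: an alkene carbon on the left, a ring carbon bonded to O6 on the right.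

Right-hand side less left-hand side, taken between the separate, relaxed molecules of the two sides: that is either member's reaction energy; which member has the lower, that is the more negative, reaction energy is said only for differences above 1.0 kcal/mol; the level B3LYP-D3(BJ)/def2-SVP and electronic energy are common to the four reaction energies; reactants and products keep their gas-phase structures, and the solvent model is applied to these in a single-point calculation. For the reaction energy in the gas phase the calculation returns -53.2 kcal/mol for the fluoro member and -49.6 kcal/mol for the chloro member; the fluoro member's reaction energy is the lower of the two, by 3.6 kcal/mol. The reaction energies in a conductor-like polarizable continuum model of toluene are -53.1 kcal/mol (the fluoro member) and -49.4 kcal/mol (the chloro member); the difference comes to 3.7 kcal/mol, and the lower value belongs to the fluoro member. Subtracting the fluoro member's reaction energy from the chloro member's gives the energy of a formal exchange: the chloro member's reaction forwards, the fluoro member's backwards. On going from the gas phase to the conductor-like model of toluene the reaction energy of the fluoro member shifts by +0.1 kcal/mol, the one of the chloro member by +0.2 kcal/mol: the difference goes from +3.6 kcal/mol to +3.7 kcal/mol, a change of 0.1 kcal/mol. For 865 pairs from 961 reactions of the class, 0.3 kcal/mol is the median size of a difference's change, 0.4 kcal/mol that of a reaction energy's shift; in eight pairs out of ten the change is 0.7 kcal/mol or less; a lower member is named in the gas phase in 624 pairs; in the conductor-like model of toluene that member stays lower in 589, gives way in none, and the call is too close in 35; that count includes this pair. Given a further pair from this class, take the difference as it stands in the gas phase and use that value in the conductor-like model of toluene: eight pairs out of ten stay within 0.7 kcal/mol; the lower member stays the lower in 589 of 624 pairs that can be ranked; single reaction energies are shifted more, but less than twice as much: 0.4 kcal/mol against 0.3 kcal/mol in the median; what is measured is the change of medium, not the error of the continuum model. In this pair the difference changes by 0.1 kcal/mol, within the rule's 0.7 kcal/mol; the ranking is the same both times: the fluoro member lies lower in the gas phase and in the conductor-like model of toluene.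

How often such an estimate holds was counted on some computed cases of the class; for further cases it may hold less often.

B3LYP-D3(BJ)/def2-SVP puts the gas-phase reaction energies too high: on the same geometries ωB97M-V/def2-TZVP gives -62.1 kcal/mol for the fluoro member and -57.5 kcal/mol for the chloro member.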